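`CS[CH:2]=[C:1]=O.CCO[CH:4]=[CH2:8]`

The structures as drawn place a methylthio group, joined through sulfur, on C2 of `CS[CH:2]=[C:1]=O`. C2 bears one hydrogen and is doubly bonded to its neighbour C1, the ketene carbon, which also carries a doubly bonded oxygen. In `CCO[CH:4]=[CH2:8]` an ethoxy group, joined through oxygen, sits on C4, one end of the carbon-carbon double bond, and the other end, C8, is a methylene end. The full step is `CS[CH:2]=[C:1]=O.CCO[CH:4]=[CH2:8]>>CCO[C@@H:4]1[C:1](=O)[C@@H:2](SC)[CH2:8]1`. The step drawn here, read from left to right, is a [2+2] cycloaddition of a ketene with an alkene to a cyclobutanone. Two bonds form: C1-C4 joins the ketene carbon to the alkene carbon bearing the ethoxy group, and C2-C8 joins the sulfur-bearing carbon to the methylene end. C2-C1 drops to a single bond, and C4-C8 drops to a single bond. The product `CCO[C@H:4]1[CH2:8][C@H:2](SC)[C:1]1=O` holds a new four-membered ring of C1, C2, C8 and C4, with C1 now a ring ketone carbon and C2 and C4 as stereocentres. Barriers from the separated molecules, in electronic energy, in the gas phase, on geometries optimised at B3LYP-D3(BJ)/def2-SVP. Between M06-2X/def2-TZVP and ωB97M-V/def2-TZVP this step's barrier moves by +0.7 kcal/mol: from 24.6 kcal/mol to 25.3 kcal/mol. Over 76 steps of the class, computed alike, that change has a median of 0.0 kcal/mol; its middle eight tenths run from -0.5 kcal/mol to +0.5 kcal/mol: this step lies over the upper end of that span. 0.0 kcal/mol: so small is the class's median move between M06-2X/def2-TZVP and ωB97M-V/def2-TZVP; for a next step of this class computed alike the allowance is what matters, 0.5 kcal/mol around the barrier at M06-2X/def2-TZVP with the median added; eight of ten or more of the counted steps lay inside. This step's own barriers, 24.6 kcal/mol at M06-2X/def2-TZVP and 25.3 kcal/mol at ωB97M-V/def2-TZVP, differ by 0.7 kcal/mol; with the median added the sum reads 24.6 kcal/mol and misses by 0.7 kcal/mol: outside the allowance. This step is one of the 76 steps counted.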